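Look at the two molecules before anything else. The diene `Br[c:8]1[cH:2][cH:4]o[cH:9]1` is a five-membered ring with one oxygen; C4 and C9 are the two carbons next to that oxygen, and the bromine stands on C8, the neighbour of C9. The partner `O=C1C=CC(=O)[CH:6]=[C:5]1F` is a six-membered ring with two carbonyl groups. Its reacting double bond is C6-C5; C5 bears the fluorine, C6 bears a hydrogen, and each of the two carbons sits next to a carbonyl group.

What has to happen to reach `O=C1C=CC(=O)[C@H:6]2[C@H:4]3O[C@H:9]([C:8](Br)=[CH:2]3)[C@@:5]12F`? Two bonds form: C4-C6 forms and C9-C5 forms. Inside the diene, C4-C2 drops to a single bond and C8-C9 drops to a single bond, while C2-C8 rises to a double bond. In the other partner, C6-C5 drops to a single bond. At the saddle point the reacting atoms make a ring of six atoms, and the approach is exo. You see that the carbon with fluorine joins the carbon beside the bromine.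

How high is the barrier, and how does its value depend on the level chosen? The saddle point and the minima on both sides were optimised at B3LYP-D3(BJ)/def2-SVP, and every other level is a single point on those geometries. One convention before the energies: what follows is electronic energy at B3LYP-D3(BJ)/def2-SVP in the gas phase wherever nothing else is named, with each barrier counted from the separated molecules.

Take the shifts in turn, beginning with the level that keeps the name of the geometry's own functional: in electronic energy in the gas phase, the change from B3LYP-D3(BJ)/def2-SVP to B3LYP/6-31G(d)//B3LYP-D3(BJ)/def2-SVP raises the barrier, counted from the separated molecules, by 9.4 kcal/mol (this shift includes the effect of dropping the dispersion correction). Next, with the geometry's own basis set kept, in electronic energy in the gas phase, the change from B3LYP-D3(BJ)/def2-SVP to PBE0-D3(BJ)/def2-SVP//B3LYP-D3(BJ)/def2-SVP lowers the barrier, counted from the separated molecules, by 4.2 kcal/mol. What about the three levels with the triple-zeta basis set? For the Minnesota level, in electronic energy in the gas phase, the change from B3LYP-D3(BJ)/def2-SVP to M06-2X/def2-TZVP//B3LYP-D3(BJ)/def2-SVP raises the barrier, counted from the separated molecules, by 3.7 kcal/mol. Then the two range-separated levels: in electronic energy in the gas phase, the change from B3LYP-D3(BJ)/def2-SVP to ωB97X-D/def2-TZVP//B3LYP-D3(BJ)/def2-SVP raises the barrier, counted from the separated molecules, by 6.1 kcal/mol. For the other one, in electronic energy in the gas phase, the change from B3LYP-D3(BJ)/def2-SVP to ωB97M-V/def2-TZVP//B3LYP-D3(BJ)/def2-SVP raises the barrier, counted from the separated molecules, by 2.7 kcal/mol.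

Now the barriers themselves, in the same order. The starting value is a barrier of 14.6 kcal/mol in electronic energy above the separated molecules at B3LYP-D3(BJ)/def2-SVP in the gas phase. The second level yields a barrier of 24.0 kcal/mol in electronic energy above the separated molecules at B3LYP/6-31G(d)//B3LYP-D3(BJ)/def2-SVP in the gas phase. After it stands a barrier of 10.4 kcal/mol in electronic energy above the separated molecules at PBE0-D3(BJ)/def2-SVP//B3LYP-D3(BJ)/def2-SVP in the gas phase. You then find a barrier of 18.4 kcal/mol in electronic energy above the separated molecules at M06-2X/def2-TZVP//B3LYP-D3(BJ)/def2-SVP in the gas phase. The fifth entry is a barrier of 20.8 kcal/mol in electronic energy above the separated molecules at ωB97X-D/def2-TZVP//B3LYP-D3(BJ)/def2-SVP in the gas phase. The series closes with a barrier of 17.3 kcal/mol in electronic energy above the separated molecules at ωB97M-V/def2-TZVP//B3LYP-D3(BJ)/def2-SVP in the gas phase.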